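`COC(OC)[C:1](=[O:4])[CH2:9][SiH:7](C)C>>COC(OC)[C:1]([O:4][SiH:7](C)C)=[CH2:9]`

`C[SiH:7](C)[CH2:9][CH:1]=[O:4]>>C[SiH:7](C)[O:4][CH:1]=[CH2:9]`

Taken from left to right as drawn, the one reaction is a 1,3-shift of a silyl group from carbon to oxygen and so is the other.

The single change between the two structures, and the thing to keep in view: the dimethoxymethyl member has a dimethoxymethyl group on C1, where the hydrogen member has a hydrogen atom. Left-hand side of each reaction: a carbonyl compound, with C1 double-bonded to O4 and single-bonded to the methylene carbon C9, and with C9 carrying the dimethylsilyl group through Si7. That makes the left-hand molecule a ketone in the dimethoxymethyl member and an aldehyde in the hydrogen member. Right-hand side of each: a silyl enol ether, with C9 as a terminal methylene end. Bond changes, the same for both reactions: the new bond Si7-O4 forms, and Si7-C9 breaks. C9-C1 rises to a double bond, and C1-O4 drops to a single bond. Where the varied group sits: directly on C1, on both sides of each reaction, so it stands on an atom whose bonds change. In the dimethoxymethyl member, the group's own carbon is the atom attached to C1, and its two methoxy groups are attached to that carbon, one atom out from C1.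

Neither the kind of energy nor the level changes: each number is an electronic reaction energy at B3LYP-D3(BJ)/def2-SVP; either member's reaction energy is a difference between the reactant and the product, each at its lowest located minimum: right-hand side less left-hand side; two reaction energies within 1.0 kcal/mol of each other are too close to call; otherwise the more negative one is named as the lower; structures are not part of the comparison: reactants and products are the gas-phase ones in both media.

The dimethoxymethyl member has a reaction energy of -6.0 kcal/mol in the gas phase, the hydrogen member one of -9.5 kcal/mol: the hydrogen member is lower in reaction energy by 3.5 kcal/mol.

The reaction energies in a conductor-like polarizable continuum model of toluene are -5.6 kcal/mol (the dimethoxymethyl member) and -8.5 kcal/mol (the hydrogen member): the hydrogen member is lower in reaction energy by 2.9 kcal/mol.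

Subtracting the dimethoxymethyl member's reaction energy from the hydrogen member's gives the energy of a formal exchange: the hydrogen member's reaction forwards, the dimethoxymethyl member's backwards.

As the medium changes, the dimethoxymethyl member's reaction energy shifts by +0.4 kcal/mol, the hydrogen member's by +1.0 kcal/mol; that takes the difference from -3.5 kcal/mol to -2.9 kcal/mol: a change of 0.6 kcal/mol.

For this class the count runs over 196 pairs, which draw on 185 reactions: the median sizes are 1.0 kcal/mol for the shift of a reaction energy and 0.2 kcal/mol for the change of a difference; in eight pairs out of ten the change stays at 0.4 kcal/mol or less; for the 145 pairs that can be ranked in the gas phase, the ranking in the conductor-like model of toluene is the same in 143, reversed in none and too close to call in 2; this pair is part of that count.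

In the case of one more pair from this class, the difference in the gas phase is kept as the estimate in the conductor-like model of toluene, with 0.4 kcal/mol either way covering eight cases out of ten; in 143 of the 145 ranked pairs the lower member stays the same; single reaction energies are shifted at least twice as much, 1.0 kcal/mol against 0.2 kcal/mol in the median; what is measured is the change of medium, not the error of the continuum model.

The rule, applied to this pair, misses by 0.6 kcal/mol, outside the 0.4 kcal/mol allowed; the ranking is the same both times: the hydrogen member lies lower in the gas phase and in the conductor-like model of toluene.

How often such an estimate holds was counted on some computed cases of the class; for further cases it may hold less often.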